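What has to happen to the bonds in `O=C/[CH:3]=[CH:8]/[CH2:9][N:6]=[N+:4]=[N-:7]>>O=C[C@H:3]([N:7]=[N+:4]=[N-:6])[CH:8]=[CH2:9]`, and how high is the barrier of this step?

N7-C3 has to form and N6-C9 has to break. The step drawn here, read from left to right, is a [3,3]-sigmatropic shift of an allylic azide (Winstein rearrangement).

Take the reactant, `[N-:7]=[N+:4]=[N:6][CH2:9]/[CH:8]=[CH:3]/C=O`, from one end to the other. It is an open chain with no ring. An aldehyde group stands on C3, and C3 also bears one hydrogen. C3 is joined by a double bond to C8, which bears one hydrogen, and that double bond is drawn trans. C8 is joined by a single bond to C9, a methylene carbon with two hydrogens. C9 carries the azide through N6. The azide runs in the order N6, N4, N7: N6 is the nitrogen on carbon, N4 is the central nitrogen with a formal positive charge, and N7 is the terminal nitrogen with a formal negative charge.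

The reacting atoms make a chain of six, C3, C8, C9, N6, N4 and N7, joined in that order. The step links the two ends of this chain and cuts it at its middle bond. In the same step, C9-C8 rises to a double bond and C8-C3 drops to a single bond. N7-N4 and N4-N6 are drawn as double bonds on both sides of the arrow, and the formal negative charge is drawn on N6 in the product.

The product, `[CH2:9]=[CH:8][C@H:3](C=O)[N:7]=[N+:4]=[N-:6]`, has N7 as its nitrogen on carbon. C3 now bears the aldehyde group, one hydrogen, N7 and C8, and it is drawn as a stereocentre. C8 and C9 make up a new vinyl group.

The geometries come from B3LYP-D3(BJ)/def2-SVP; the barriers, electronic energies in the gas phase, count from the reactant at its lowest located minimum. At B3LYP-D3(BJ)/def2-SVP this step's barrier is 28.0 kcal/mol, at B3LYP-D3(BJ)/def2-TZVP 26.5 kcal/mol: a move by -1.5 kcal/mol. Of its class 46 steps are computed alike: for them that move has a median of -2.2 kcal/mol, and eight of ten lie between -2.6 kcal/mol and -1.6 kcal/mol: this step lies over the upper end of that span. Add the class's median to a barrier at B3LYP-D3(BJ)/def2-SVP: in eight of ten or more of these steps the sum lay within 0.6 kcal/mol of the barrier at B3LYP-D3(BJ)/def2-TZVP; on a next step of the class allow for as much. For this step the sum is 25.8 kcal/mol and the barrier at B3LYP-D3(BJ)/def2-TZVP 26.5 kcal/mol: 0.7 kcal/mol apart, outside the allowance; taken as it is, the barrier at B3LYP-D3(BJ)/def2-SVP misses that at B3LYP-D3(BJ)/def2-TZVP by 1.5 kcal/mol; this step is itself among the 46 steps counted.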